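How do I follow, bond by bond, what happens when this peracid meets this alkene, and how high is the barrier?

Begin with the groups around the reacting atoms in the reaction as drawn, `N#Cc1ccc([CH:5]=[CH2:7])cc1.FC(F)(F)[C:3](=[O:8])[O:6][OH:4]>>N#Cc1ccc([C@H:5]2[CH2:7][O:4]2)cc1.FC(F)(F)[C:3]([OH:8])=[O:6]`. C5 carries the aryl ring, whose para position holds the cyano group, and C7 is the methylene end of the double bond. O4 carries H4 and is joined to O6. O6 sits on the carbonyl carbon C3, which also holds the carbonyl oxygen O8 and the trifluoromethyl group.

As drawn, from left to right, this step is an epoxidation of an alkene by a peracid (the Prilezhaev reaction).

Reading the two sides against each other, C7-O4, C5-O4 and H4-O8 form, while O4-H4 and O4-O6 break. So O4 ends up bonded to both C5 and C7, and H4 ends up on O8.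

What would one expect from these structures alone? The forecaster reasoned that the trifluoromethyl group would make O4 more electrophilic and the departing acid a better leaving group. The barrier should then lie below that of an ordinary alkyl peracid. The aryl ring should help at C5, and the cyano group should partly cancel that help. The forecaster expected C7-O4 to change before O4-O6. The forecaster pictured H4 staying on O4 until the peroxide bond was essentially gone, so that a single saddle would be passed in two stages: oxygen transfer with peroxide cleavage, then proton relocation. The transition state should then lie early.

Now to the calculation. The level is B3LYP-D3(BJ)/def2-SVP in the gas phase, the energies are given in electronic energy and a barrier is counted from the complex of the two partners, unless something else is named. Bond orders are Wiberg bond orders in the IAO basis.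

Take the atoms around O4: the point at 1% of the stretch of the path in which the bonds change has an electronic energy at B3LYP-D3(BJ)/def2-SVP in the gas phase of 11.4 kcal/mol above the complex of the two partners, with 2.34 Å for C7-O4 (bond order 0.07), 2.59 Å for C5-O4 (0.04), 1.82 Å for H4-O8 (0.08), 0.99 Å for O4-H4 (0.77), 1.49 Å for O4-O6 (0.89).

Where does the transition state lie? 27% of the stretch of the path in which the bonds change lies before the transition state.

And how high is the climb to it? The calculation gives a barrier of 26.6 kcal/mol in electronic energy above the complex of the two partners at ωB97M-V/def2-TZVP//B3LYP-D3(BJ)/def2-SVP in the gas phase. Beside it stands a barrier of 18.2 kcal/mol in electronic energy above the complex of the two partners at B3LYP-D3(BJ)/def2-SVP in the gas phase. The blind forecast of 11.0 kcal/mol for the barrier in electronic energy above the complex of the two partners at B3LYP-D3(BJ)/def2-SVP in the gas phase came out 7.2 kcal/mol too low.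

On the position of the saddle, the blind forecast that the transition state would be early holds: at the transition state the several forming and breaking bonds stand, on average, at 23% of their change in bond order; under 40% counts as early and over 60% as late, so it is early; the per cent of the stretch measures something else, the place on the way.

Do the bonds change in one sweep or one after the other? Along the path C7-O4 changes before C5-O4, and along the path O4-O6 changes before O4-H4. Along the path H4-O8 and O4-H4 change together. Concerning C7-O4 and O4-O6, the blind forecast that C7-O4 would change before O4-O6 along the path stays open: the calculation does not settle it. The forecast that the path would run in two stages does not hold: the path has a single stage.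

Now turn to H4 and O8: the point at 98% of the stretch of the path in which the bonds change has an electronic energy at B3LYP-D3(BJ)/def2-SVP in the gas phase of 26.7 kcal/mol below the complex of the two partners, with 1.41 Å for C7-O4 (bond order 0.96), 1.74 Å for C5-O4 (0.74), 1.02 Å for H4-O8 (0.67), 1.57 Å for O4-H4 (0.18), 2.42 Å for O4-O6 (0.02).

The path goes on beyond the point at 98% of that stretch: the energy there is still 27.1 kcal/mol above the minimum at the product end of the path. The path has a -53.8 kcal/mol reaction energy in electronic energy between the minima at the two ends of the path at B3LYP-D3(BJ)/def2-SVP in the gas phase.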